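What bonds change in this step, and how high is its barrier?

Let us read the groups on the reacting atoms off the step as drawn: `[H]/N=[C:4](/N)[N:2](C)/[N:8]=[CH:1]/C>>[H]/N=[C:4](N)\[N+:8](=[CH:1]/C)[N-:2]C`. By its class are meant the steps of two public data sets, computed anew, that share its pattern of bonds formed, broken and changed in order between the same elements.

The reactant is an open chain with no ring and no formal charge. C4 has three nitrogen neighbours: it carries a double bond to an imine nitrogen bearing one hydrogen, a single bond to an amino group, and a single bond to N2. N2 is a neutral nitrogen with three neighbours of its own, namely C4, a methyl group and N8. N8 has two neighbours, N2 by a single bond and C1 by a double bond. C1 bears one hydrogen and a methyl group. Reading along the chain, the atoms run C4, N2, N8, C1, with the imine and amino groups on one end and the methyl group on the other.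

Now compare the two drawings. The carbon C4, with its imine and amino groups, passes from one nitrogen to the neighbouring nitrogen. N2-C4 breaks and C4-N8 forms in the same step. The nitrogen-nitrogen bond stays in place in both drawings, and no hydrogen changes its position. One bond forms and one bond breaks, and both involve C4.

What is new in the product is the bond from C4 to N8 and a pair of formal charges: N8 bears a positive charge and has three neighbours, while N2, left with its methyl group and N8, bears a negative charge.

Electronic energies in the gas phase, barriers from the minimum at the reactant end of the path; both levels on geometries from B3LYP-D3(BJ)/def2-SVP. This step's barrier is 68.5 kcal/mol at B3LYP/def2-SVP and 68.8 kcal/mol at B3LYP-D3(BJ)/def2-SVP: it moves by +0.3 kcal/mol. Eight of ten of the 59 steps of its class computed alike show a move between -0.6 kcal/mol and +0.7 kcal/mol, with a median of +0.3 kcal/mol: this step lies inside that span. Between B3LYP/def2-SVP and B3LYP-D3(BJ)/def2-SVP the class's median move is small, +0.3 kcal/mol: on a next step of this class computed alike it is the allowance that counts: 0.9 kcal/mol around the barrier at B3LYP/def2-SVP with the median added, as in eight of ten or more of these steps. For this step the sum is 68.8 kcal/mol and the barrier at B3LYP-D3(BJ)/def2-SVP 68.8 kcal/mol: 0.0 kcal/mol apart, within the allowance; without the median added the miss is 0.3 kcal/mol; this step is one of the 59 steps counted.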